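`Fc1ccccc1[C:4](=[O:9])/[CH:3]=[C:1](/C(F)(F)F)[O:8][SiH3:5]`

The reactant carries two oxygen functions on a three-carbon chain. C1 bears the trifluoromethyl group and O8, and O8 bears the silyl group. C4 bears the fluorophenyl ring and the carbonyl oxygen O9. C3, with its one hydrogen, links the two ends and is double-bonded to C1. The step as drawn is `Fc1ccccc1[C:4](=[O:9])/[CH:3]=[C:1](/C(F)(F)F)[O:8][SiH3:5]>>Fc1ccccc1/[C:4]([O:9][SiH3:5])=[CH:3]/[C:1](C(F)(F)F)=[O:8]`.

As drawn, from left to right, this step is a 1,5-shift of a silyl group between the two oxygens of a silyl enol ether of a 1,3-dicarbonyl compound.

O9-Si5 forms and O8-Si5 breaks. C1-O8 rises to a double bond and C3-C1 drops to a single bond, while C4-C3 rises to a double bond and O9-C4 drops to a single bond.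

The forecaster pictured silicon bridging both oxygens in a trigonal-bipyramidal arrangement. It reasoned that silicon would tolerate such pentacoordination well. It expected the cis-enone geometry to keep the two oxygens close, and it expected the silyl hydrogens to offer no resistance. The forecaster judged that these features should ease the transfer. The forecaster reasoned that the reaction energy should depend on which carbon carries the carbonyl. It expected the trifluoromethyl group to destabilize a carbonyl at C1 and to be tolerated on an enol carbon. It reasoned that an aryl ring should gain more from conjugation with a ketone than with an enol ether. It expected both effects to point the same way and the product to lie uphill.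

The level is ωB97M-V/def2-TZVP//B3LYP-D3(BJ)/def2-SVP in the gas phase and the energies are given in electronic energy, unless something else is named; a barrier is counted from the reactant at its lowest located minimum.

The saddle point between the two oxygens stands at a barrier in electronic energy above the reactant at its lowest located minimum at ωB97M-V/def2-TZVP//B3LYP-D3(BJ)/def2-SVP in the gas phase that comes to 6.7 kcal/mol. The blind forecast of 20.0 kcal/mol for the barrier in electronic energy above the reactant at its lowest located minimum at ωB97M-V/def2-TZVP//B3LYP-D3(BJ)/def2-SVP in the gas phase came out 13.3 kcal/mol too high.

Next in line is a barrier in electronic energy with zero-point energy above the reactant at its lowest located minimum at ωB97M-V/def2-TZVP//B3LYP-D3(BJ)/def2-SVP in the gas phase that comes to 6.6 kcal/mol. Enthalpy brings a barrier in enthalpy above the reactant at its lowest located minimum at ωB97M-V/def2-TZVP//B3LYP-D3(BJ)/def2-SVP in the gas phase that comes to 6.0 kcal/mol. The first free energy in the sequence shows a barrier in free energy (harmonic, 1 atm) above the reactant at its lowest located minimum at ωB97M-V/def2-TZVP//B3LYP-D3(BJ)/def2-SVP in the gas phase that comes to 7.8 kcal/mol. On the geometry level itself, going from electronic energy to free energy (harmonic, 1 atm) at B3LYP-D3(BJ)/def2-SVP in the gas phase raises the barrier, counted from the reactant at its lowest located minimum, by 1.1 kcal/mol. The treatment of the low modes leads to a barrier in free energy (low modes after Grimme, 1 atm) above the reactant at its lowest located minimum at ωB97M-V/def2-TZVP//B3LYP-D3(BJ)/def2-SVP in the gas phase that comes to 7.2 kcal/mol.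

The standard state of a free energy for a dissolved species is the unit molar concentration, the reference at which its chemical potential is counted. With that reference the two treatments show a barrier in free energy (harmonic, 1 M) above the reactant at its lowest located minimum at ωB97M-V/def2-TZVP//B3LYP-D3(BJ)/def2-SVP in the gas phase that comes to 7.8 kcal/mol and a barrier in free energy (low modes after Grimme, 1 M) above the reactant at its lowest located minimum at ωB97M-V/def2-TZVP//B3LYP-D3(BJ)/def2-SVP in the gas phase that comes to 7.2 kcal/mol.

The starting point of the count can also be taken from the path itself, which shows a barrier in electronic energy above the minimum at the reactant end of the path at ωB97M-V/def2-TZVP//B3LYP-D3(BJ)/def2-SVP in the gas phase that comes to 6.7 kcal/mol.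

What remains is where the step leads. The path closes with a 1.5 kcal/mol reaction energy in electronic energy between the minima at the two ends of the path at ωB97M-V/def2-TZVP//B3LYP-D3(BJ)/def2-SVP in the gas phase. The calculation also yields a 0.9 kcal/mol reaction energy in electronic energy between the minima at the two ends of the path at B3LYP-D3(BJ)/def2-SVP in the gas phase. The step shows a 1.1 kcal/mol reaction energy in electronic energy between the separate, relaxed molecules of the two sides at ωB97M-V/def2-TZVP//B3LYP-D3(BJ)/def2-SVP in the gas phase. The blind forecast of 4.0 kcal/mol for the reaction energy in electronic energy between the separate, relaxed molecules of the two sides at ωB97M-V/def2-TZVP//B3LYP-D3(BJ)/def2-SVP in the gas phase came out 2.9 kcal/mol too high.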